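The diene `[CH2:8]=[CH:9]/[CH:7]=[CH:3]/Cl` carries a chlorine on its terminal carbon C3, and its other terminus, C8, is a bare methylene end. The dienophile `[CH2:2]=[C:4](Br)C(=O)OC` has both the bromine and the ester group on C4, while C2 beside it is a bare methylene end as well. C4 is a quaternary carbon in every product as drawn. Two pairings of these ends are open. In the ortho pairing C3-C4 and C8-C2 form; in the meta pairing C3-C2 and C8-C4 form. Either way, C9-C7 rises to a double bond, while C7-C3, C8-C9 and the dienophile's C2-C4 each drop to a single bond. Each pairing goes by two names of shape, endo and exo, and the four paths are endo ortho, exo meta, exo ortho and endo meta. In all four the ester carbonyl is s-cis to the dienophile's C2-C4 double bond, and at each transition state the reacting atoms form a ring of six atoms. For the endo ortho path the whole change is `Cl/[CH:3]=[CH:7]/[CH:9]=[CH2:8].COC(=O)[C:4](Br)=[CH2:2]>>COC(=O)[C@@:4]1(Br)[C@@H:3](Cl)[CH:7]=[CH:9][CH2:8][CH2:2]1`.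

From these structures the forecaster reasoned that the chlorine on C3 would polarise the diene only feebly, and that the pull toward the ortho pairing would be weak. It thought that a bond between C3 and the heavily loaded C4 would be a heavy burden on the ortho paths. The forecaster judged that the meta pairing would give each new bond one bare partner. For the shape, it expected a small gain from the ester carbonyl in the endo paths, and it reasoned that endo would lie below exo within each pairing. The forecaster expected that the barriers would rise from endo meta through exo meta and endo ortho to exo ortho.

What follows is electronic energy at ωB97M-V/def2-TZVP on geometries from B3LYP-D3(BJ)/def2-SVP in the gas phase wherever nothing else is named, with each barrier counted from the separated molecules. The blind forecast that the barriers would rise in the order the endo meta path, the exo meta path, the endo ortho path and the exo ortho path does not hold: in rising order of the barrier in electronic energy above the separated molecules at ωB97M-V/def2-TZVP//B3LYP-D3(BJ)/def2-SVP in the gas phase: the endo ortho path, 15.7 kcal/mol, and the exo ortho path, 15.9 kcal/mol, about the same; the endo meta path, 17.3 kcal/mol, and the exo meta path, 17.9 kcal/mol, about the same.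

Within the ortho pairing, the barrier in electronic energy above the separated molecules at ωB97M-V/def2-TZVP//B3LYP-D3(BJ)/def2-SVP in the gas phase of the endo ortho path and that of the exo ortho path lie 0.2 kcal/mol apart, which counts as about the same. The endo ortho path and the exo ortho path lie too close to name a winner. Across the pairings, the barrier in electronic energy above the separated molecules at ωB97M-V/def2-TZVP//B3LYP-D3(BJ)/def2-SVP in the gas phase of the endo ortho path lies 1.6 kcal/mol below that of the endo meta path, and the barrier in electronic energy above the separated molecules at ωB97M-V/def2-TZVP//B3LYP-D3(BJ)/def2-SVP in the gas phase of the endo ortho path lies 2.2 kcal/mol below that of the exo meta path. Over all four paths the calculation has a range of 2.2 kcal/mol between the lowest and the highest value of the barrier in electronic energy above the separated molecules at ωB97M-V/def2-TZVP//B3LYP-D3(BJ)/def2-SVP in the gas phase in the series.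

Attention now moves to the transition states. The bond orders are of Wiberg's kind, in the IAO basis, at B3LYP-D3(BJ)/def2-SVP. Each path is taken in turn, beginning with endo ortho. C8-C2 has made 50% of its change in bond order at the transition state of the endo ortho path, and C3-C4 has made 19% of its change in bond order. At the transition state of the endo ortho path, C3-C4 is less advanced than C8-C2, and on average the two forming bonds stand at 34% of their change in bond order at the transition state of the endo ortho path.

The exo ortho path makes the same pair of bonds, C8-C2 and C3-C4. C8-C2 has made 49% of its change in bond order at the transition state of the exo ortho path, and C3-C4 has made 20% of its change in bond order. At the transition state of the exo ortho path, C3-C4 is less advanced than C8-C2, and on average the two forming bonds stand at 34% of their change in bond order at the transition state of the exo ortho path.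

The meta paths make the other pair, C8-C4 and C3-C2. C8-C4 has made 26% of its change in bond order at the transition state of the endo meta path, and C3-C2 has made 44% of its change in bond order. C3-C2 is further along than C8-C4 at the transition state of the endo meta path, and on average the two forming bonds stand at 35% of their change in bond order at the transition state of the endo meta path. For the exo meta path, C8-C4 has made 27% of its change in bond order at the transition state of the exo meta path, and C3-C2 has made 43% of its change in bond order. On average the two forming bonds stand at 35% of their change in bond order.

Across the four saddle points, the transition state is early in all four paths. The balance between the two new bonds has its own measure: in rising order of the synchronicity at the transition state: the endo ortho path, 0.55, and the exo ortho path, 0.57, about the same; the endo meta path, 0.75, and the exo meta path, 0.77, about the same.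

Last come the products. In rising order of the reaction energy in electronic energy between the separate, relaxed molecules of the two sides at ωB97M-V/def2-TZVP//B3LYP-D3(BJ)/def2-SVP in the gas phase: the exo meta path, -50.6 kcal/mol, and the endo ortho path, -50.1 kcal/mol, and the endo meta path, -50.0 kcal/mol, about the same; the exo ortho path, -48.4 kcal/mol.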